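Each partner in this step carries a methyl group on its reacting carbon. In the diazo compound `C[CH:2]=[N+:3]=[N-:4]`, C2 bears one methyl group and one hydrogen and is bonded to the central nitrogen N3, which carries the formal positive charge; the terminal nitrogen N4 carries the formal negative charge and has no substituent. In the imine `CS(=O)(=O)/[N:8]=[CH:1]/C`, C1 also bears one methyl group and one hydrogen, while the imine nitrogen N8 bears a methylsulfonyl group through its sulfur atom and has no hydrogen. The whole step is drawn as `C[CH:2]=[N+:3]=[N-:4].CS(=O)(=O)/[N:8]=[CH:1]/C>>CS(=O)(=O)[N:8]1[N:4]=[N:3][C@H:2](C)[C@H:1]1C`. The step drawn here, read from left to right, is a 1,3-dipolar cycloaddition of a diazo compound to an imine.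

Two bonds form, and they join the partners at both ends. C2-C1 forms between the diazo carbon and the imine carbon, and N4-N8 forms between the terminal nitrogen and the imine nitrogen. The groups at these two new bonds differ as drawn: C2-C1 joins two carbons that each carry a methyl group, and N4-N8 joins an unsubstituted nitrogen to the nitrogen that carries the methylsulfonyl group. C2-N3 drops to a single bond, and C1-N8 drops to a single bond. N3 and N4 stand joined by a double bond in the drawing of each side, and their formal charges are absent from the product as drawn. Every atom of the two partners stays in the product, and no group leaves.

The product is a five-membered ring of three nitrogens and two carbons, running N8, N4, N3, C2, C1 and back to N8. The methylsulfonyl group stays on N8, which now stands in the ring between N4 and C1. C1 and C2 are neighbours in the ring, each still with its methyl group and its hydrogen, and each is drawn as a stereocentre with a defined configuration. At the saddle point the reacting atoms C2, N3, N4, N8 and C1 form a ring of five atoms.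

A bond's progress is the share made of its change in Wiberg bond order from end to end of the path; the energies, electronic, in the gas phase, at B3LYP-D3(BJ)/def2-SVP, count from the complex of the two partners. 9.9 kcal/mol up to the saddle point, -16.0 kcal/mol from end to end of the path. The saddle point in numbers: C2-C1 1.99 Å (bond order 0.48) and N4-N8 2.49 Å (bond order 0.18). The 53 steps of its class, computed alike, have a median of 37% for how far the two forming bonds have come at the saddle point, and eight of ten lie between 33% and 41%; here it is 32% on the mean: this step lies at the lower edge of that span, within a point of its end. Of these steps the half with a reaction energy of -14.6 kcal/mol or under has its saddle points at a median of 34%, the other half at 40%: in this class the bonds have come less far at the saddle points of the more downhill steps; this step is of the more downhill half. Beside two other classes computed alike, from the most downhill on, each with its median reaction energy and the median of how far the bonds have come at its saddle points: a 1,3-dipolar cycloaddition of a nitrile ylide to an alkene, 168 steps: -61.8 kcal/mol, 23%; this step's class, 53 steps: -14.6 kcal/mol, 37%; a ring opening of an aziridine to an azomethine ylide, 51 steps: -1.2 kcal/mol, 58%. In 60 of every 100 steps of this step's class the bond that stands in C2-C1's place is further along at the saddle point than the one in N4-N8's, in 0 the other way round; in 40 the two are level or no call can be made; in this step C2-C1 is the further along. A next step of this step's class has 4 points to allow for around the class's median: eight of ten or more of its steps keep within that; less far the more downhill that next step is. At the more reliable ωB97M-V/def2-TZVP the median reaction energy for the 1,3-dipolar cycloaddition of a nitrile ylide to an alkene would be about -70 kcal/mol in place of -61.8 kcal/mol. At ωB97M-V/def2-TZVP the median reaction energy for the ring opening of an aziridine to an azomethine ylide would be about +7 kcal/mol in place of -1.2 kcal/mol, so over half of the steps counted for it are uphill, not downhill.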